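The forecaster thought first of the two ends of this arrow. Let us put them on the board: `FC(F)(F)c1ccc([SiH2:2][CH2:7][C:1]#[N:4])cc1>>FC(F)(F)c1ccc([SiH2:2][N:4]=[C:1]=[CH2:7])cc1`. The step drawn here, read from left to right, is a 1,3 shift of silicon from carbon to nitrogen in alpha-silyl nitriles.

We read the left side slowly. Si2 carries two hydrogens, the aryl ring with its trifluoromethyl group, and the methylene carbon C7. C7 is joined to C1, and C1 ends in N4 of the cyano group. On the right the same silicon is bonded to N4, and C7 is a terminal methylene on C1. So Si2-C7 breaks and Si2-N4 forms, and that much we can all see from the drawing.

Now we follow the forecaster, who had these structures and no numbers. The forecaster pictured silicon sliding across the carbon-carbon-nitrogen unit in a single concerted migration. It reasoned that the trifluoromethyl group would pull density from the ring and leave silicon more electrophilic. It expected a stronger incipient contact with N4 and a slightly easier climb from that. The forecaster argued that stretching the silicon-carbon bond would still cost energy while the silicon-nitrogen bond was only partly formed. The forecaster inferred a figure for the barrier from that balance.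

For the position of the transition state, the forecaster assumed that the two ends of the path would lie close in energy. It concluded that the transition state should sit near the middle of the path. For the lengths, the forecaster pictured silicon roughly equidistant in bonding terms from C7 and N4. It reasoned that the distance to N4 should be the shorter of the two, given the intrinsically shorter silicon-nitrogen bond.

Let us turn to the calculation and begin with the energies. Energies are given in electronic energy at PBE0-D3(BJ)/def2-TZVP//B3LYP-D3(BJ)/def2-SVP in the gas phase and a barrier is counted from the minimum at the reactant end of the path, unless something else is named. Setting the two ends of our arrow side by side, the calculation has a reaction energy of 7.2 kcal/mol at PBE0-D3(BJ)/def2-TZVP//B3LYP-D3(BJ)/def2-SVP in the gas phase, in electronic energy, between the minima at the two ends of the path. At this level the two ends lie further apart in energy than the forecaster assumed. Next we go to the top of the path. The climb comes out as a barrier of 48.5 kcal/mol at PBE0-D3(BJ)/def2-TZVP//B3LYP-D3(BJ)/def2-SVP in the gas phase, in electronic energy, above the minimum at the reactant end of the path. The blind forecast of 33.0 kcal/mol for the barrier in electronic energy above the minimum at the reactant end of the path at PBE0-D3(BJ)/def2-TZVP//B3LYP-D3(BJ)/def2-SVP in the gas phase was 15.5 kcal/mol too low.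

What does the path look like on the way up? The path runs in one stage.

We can now take the bonds one at a time, starting with the bond to C7. The optimised structures hold an Si2-C7 distance of 1.92 Å at the reactant end of the path and an Si2-C7 distance of 2.39 Å at the transition state. The forecast of 2.25 Å for Si2-C7 was 0.14 Å too short, which counts as a hit.

Over on the nitrogen side, the calculation has an Si2-N4 distance of 1.76 Å at the product end of the path and an Si2-N4 distance of 2.23 Å at the transition state. The forecast of 2.05 Å for Si2-N4 was 0.18 Å too short.

Lengths alone leave us asking how far each bond has come, so we need a second measure on the board. Charges are IAO charges and bond orders are Wiberg bond orders in the IAO basis, at B3LYP-D3(BJ)/def2-SVP. For the two bonds to silicon we write down an Si2-N4 bond order of 0.24 at the transition state and an Si2-C7 bond order of 0.26. Across the chain of heavy atoms we add a C7-C1 bond order of 1.30 and a C1-N4 bond order of 2.34.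

Then come the charges, each atom with its two values side by side. Si2 carries 0.81 e on Si2 at the reactant end of the path and 0.96 e on Si2 at the transition state. For N4 we note -0.24 e on N4 at the reactant end of the path and -0.35 e on N4 at the transition state. C7 has -0.55 e on C7 at the reactant end of the path and -0.54 e on C7 at the transition state.

Finally we put the bond orders on a common scale. Si2-N4 has made 27% of its change in bond order. Si2-C7 has made 72% of its change in bond order. At the transition state, Si2-N4 is less advanced than Si2-C7. On average the two forming and breaking bonds stand at 49% of their change in bond order at the transition state, and the calculation gives a synchronicity of 0.54 at the transition state. The blind forecast that the transition state would be central holds: the transition state is central.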